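The sulfonium ylides `CC[S+:4]([CH-:8]CC(C)C)[CH2:5][CH3:9]` and `CC[S+:4]([CH-:8]c1cccc(Cl)c1)[CH2:5][CH3:9]` share the sulfur S4, which bears a formal positive charge and two ethyl groups, and the carbon C8 bonded to it, which bears a formal negative charge. One ethyl group is the reacting one: C5 sits on S4, C9 is its methyl end, and H9 is a hydrogen on C9. Drawn with labels, the isobutyl member reacts as `CC[S+:4]([CH2:5][CH3:9])[CH-:8]CC(C)C>>[CH2:9]=[CH2:5].CC[S:4][CH2:8]CC(C)C`, and the 3-chlorophenyl member as `CC[S+:4]([CH2:5][CH3:9])[CH-:8]c1cccc(Cl)c1>>[CH2:9]=[CH2:5].CC[S:4][CH2:8]c1cccc(Cl)c1`. H9-C8 forms, H9-C9 breaks and C5-S4 breaks, while C9-C5 rises to a double bond. Ethylene leaves, and a neutral sulfide remains. The two members differ in the group on C8. The isobutyl chain reaches C8 through a methylene carbon, the 3-chlorophenyl ring through a ring carbon. C8 gains a bond to the former H9, and the varied group stands directly on this reacting atom.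

The forecaster reasoned that C8 would act as an internal base toward H9. The lone pair on C8 should spread into the 3-chlorophenyl ring, and the meta chlorine should pull further density out of it. The forecaster reasoned that this stabilisation would be given up as C8 takes the proton. The isobutyl group should leave C8 an unstabilised carbanion centre and a very strong base at high energy. The forecaster concluded that the isobutyl member would have the lower barrier and guessed a figure for the gap.

Unless something else is named, barriers are counted from the reactant at its lowest located minimum and given in electronic energy, in the gas phase, at ωB97M-V/def2-TZVP//B3LYP-D3(BJ)/def2-SVP. The blind forecast that the isobutyl member would have the lower barrier holds: the barrier in electronic energy above the reactant at its lowest located minimum at ωB97M-V/def2-TZVP//B3LYP-D3(BJ)/def2-SVP in the gas phase for the isobutyl member, 20.3 kcal/mol, is lower than that for the 3-chlorophenyl member, 22.5 kcal/mol. The blind forecast of 5.0 kcal/mol for the gap by which the isobutyl member would lie below the other, both barriers taken in electronic energy above the reactant at its lowest located minimum at ωB97M-V/def2-TZVP//B3LYP-D3(BJ)/def2-SVP in the gas phase, came out 2.8 kcal/mol too large. Set side by side, the barrier in electronic energy above the reactant at its lowest located minimum at ωB97M-V/def2-TZVP//B3LYP-D3(BJ)/def2-SVP in the gas phase of the 3-chlorophenyl member lies 2.2 kcal/mol above that of the isobutyl member.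

Each transition state can now be read bond by bond. Bond orders are Wiberg bond orders in the IAO basis, at B3LYP-D3(BJ)/def2-SVP. The transition state is early in both members. H9-C8 comes next, the bond that forms at the atom bearing the varied group. H9-C8 at the transition state of the isobutyl member, 1.69 Å, is longer than that bond at the transition state of the 3-chlorophenyl member, 1.62 Å. The hydrogen H9 stands between C8 and C9, and H9-C9 at the transition state of the isobutyl member, 1.23 Å, is shorter than H9-C8, 1.69 Å. H9-C9 at the transition state of the 3-chlorophenyl member, 1.25 Å, is shorter than H9-C8, 1.62 Å. At the transition state of the isobutyl member, H9-C9 and H9-C8 are about equally far along, and at the transition state of the 3-chlorophenyl member, H9-C9 and H9-C8 are about equally far along. The two members are about the same in the H9-C9 distance, the share of its change in bond order that H9-C8 has made and the share of its change in bond order that H9-C9 has made, all at the transition state.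

That leaves the bond from sulfur to the departing ethylene, C5-S4. C5-S4 at the transition state of the isobutyl member, 2.36 Å, is shorter than that bond at the transition state of the 3-chlorophenyl member, 2.45 Å. In terms of bond order, C5-S4 has covered 51% of the way to its product bond order at the transition state of the isobutyl member, and C5-S4 has covered 56% of the way to its product bond order at the transition state of the 3-chlorophenyl member. Set against the two bonds of H9, C5-S4 is further along than H9-C8 at the transition state of the isobutyl member, and C5-S4 is further along than H9-C9 at the transition state of the isobutyl member. In the same comparison, at the transition state of the 3-chlorophenyl member, H9-C8 is less advanced than C5-S4, and at the transition state of the 3-chlorophenyl member, C5-S4 is further along than H9-C9.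

Now the end of the step. The reaction energy in electronic energy between the separate, relaxed molecules of the two sides at ωB97M-V/def2-TZVP//B3LYP-D3(BJ)/def2-SVP in the gas phase for the 3-chlorophenyl member, -20.2 kcal/mol, is higher than that for the isobutyl member, -25.9 kcal/mol. A second pair of barriers stands beside the first. The barrier in electronic energy above the reactant at its lowest located minimum at B3LYP-D3(BJ)/def2-SVP in the gas phase for the 3-chlorophenyl member, 13.1 kcal/mol, is higher than that for the isobutyl member, 10.9 kcal/mol. Does the barrier go along with the C5-S4 distance at the transition state? In this pair the lower barrier in electronic energy above the reactant at its lowest located minimum at ωB97M-V/def2-TZVP//B3LYP-D3(BJ)/def2-SVP in the gas phase goes with the shorter C5-S4 distance at the transition state.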